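In `C[N-:4][N+:2]#[C:3]C(F)(F)F.CN(C)C(=O)[C:7]#[CH:8]>>CN(C)C(=O)[c:7]1[n:4](C)[n:2][c:3](C(F)(F)F)[cH:8]1`, a methyl group sits on N4 and a trifluoromethyl group on C3 of the left-hand molecule, while the carbonyl carbon of a dimethylamide group sits on C7 of its partner and a single hydrogen on C8. The step drawn here, read from left to right, is a 1,3-dipolar cycloaddition of a nitrile imine to an alkyne. The nitrile imine is a chain of three atoms, N4, N2 and C3: N4 carries the formal negative charge, N2 carries the formal positive charge, and a triple bond joins N2 to C3. The alkyne has its triple bond between C7 and C8, and the amide nitrogen beyond the carbonyl carbon bears two methyl groups. On the product side stands a single molecule, a pyrazole, with a five-membered ring of C7, N4, N2, C3 and C8. Two bonds are new: C3-C8 forms between the carbon bearing the trifluoromethyl group and the alkyne carbon bearing hydrogen, and N4-C7 forms between the methylated nitrogen and the alkyne carbon bearing the amide. No bond breaks as drawn. In a Kekulé drawing of the ring, C3-N2 drops to a double bond, and C8-C7 drops to a double bond as well. The formal charges on N4 and N2 have no counterpart in the product, which is drawn neutral. The amide group stands on the ring next to the methylated N4, and C8, with its hydrogen, lies between C3 and C7. Reaction energies are differences between the separate, relaxed molecules of the two sides; the energies are electronic, in the gas phase; only the level of the energy changes: the geometries are those of B3LYP-D3(BJ)/def2-SVP. From B3LYP-D3(BJ)/def2-SVP to B3LYP-D3(BJ)/def2-TZVP this step's reaction energy goes from -119.7 kcal/mol to -109.8 kcal/mol, a shift of +9.9 kcal/mol. Among the 384 steps counted for this class, the median shift is +8.7 kcal/mol and eight of ten fall between +7.9 kcal/mol and +10.2 kcal/mol; among those counted, this step lies inside that span. On a further step of the class, the class's rule gives its reaction energy at B3LYP-D3(BJ)/def2-TZVP as the one at B3LYP-D3(BJ)/def2-SVP plus 8.7 kcal/mol, usually to within 1.5 kcal/mol (how far the span above reaches from its median); such a margin covers the move from one level to the other and says nothing of the error left at the second. For this step the rule yields -119.7 kcal/mol plus 8.7 kcal/mol, that is -111.0 kcal/mol; the calculation at B3LYP-D3(BJ)/def2-TZVP has -109.8 kcal/mol; the difference, 1.2 kcal/mol, is inside the margin.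

How often such an estimate holds was counted on some computed cases of the class; for further cases it may hold less often.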